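Formyl member: `C[S@@:1](=[O:3])[CH2:7][CH2:8]C=O>>C[S:1][OH:3].O=C[CH:8]=[CH2:7]`. 2-methoxyphenyl member: `COc1ccccc1[CH2:8][CH2:7][S@@:1](C)=[O:3]>>COc1ccccc1[CH:8]=[CH2:7].C[S:1][OH:3]`.

Read from left to right, both reactions drawn here are of one class: each is a sulfoxide syn elimination.

Single change between the two: the group on C8. In the formyl member C8 carries a formyl group; in the 2-methoxyphenyl member it carries a benzene ring with a methoxy group on the ring carbon next to the point of attachment. The sulfoxide end is identical. Each molecule is a methyl sulfoxide: S1 bears a methyl group, the oxygen O3 and the carbon C7. C7 is a methylene joined to C8, and C8 bears H8 and the varied group.

Bond changes, the same for both: H8-O3 forms, H8-C8 breaks, C7-S1 breaks, S1-O3 drops to a single bond, and C8-C7 rises to a double bond. The varied group sits directly on C8, an atom that loses a bond, and C8 is one atom along from C7, the carbon that parts from sulfur.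

Products: S1 leaves with its methyl group and O3, which now carries the former H8, as methanesulfenic acid in both reactions. The other product is an alkene with C7 as its methylene end and the varied group still on C8: propenal for the formyl member, and for the 2-methoxyphenyl member a styrene with the methoxy group on its ring.

Either member's barrier starts from the reactant at its lowest located minimum; no lower barrier is named where the two lie within 1.0 kcal/mol; every barrier below is an electronic energy at B3LYP-D3(BJ)/def2-SVP; one set of geometries, from the gas phase, serves both media.

In the gas phase the calculation gives 13.7 kcal/mol for the formyl member and 25.2 kcal/mol for the 2-methoxyphenyl member, a gap of 11.5 kcal/mol with the formyl member as the lower.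

In a conductor-like polarizable continuum model of acetonitrile, the formyl member has a barrier of 15.5 kcal/mol and the 2-methoxyphenyl member one of 26.9 kcal/mol: the formyl member has the lower barrier, by 11.4 kcal/mol.

The barriers move by +1.8 kcal/mol for the formyl member and by +1.7 kcal/mol for the 2-methoxyphenyl member between the gas phase and the conductor-like model of acetonitrile; the 2-methoxyphenyl member's barrier less the formyl member's makes a gap of +11.5 kcal/mol before the change and of +11.4 kcal/mol after, a move of 0.1 kcal/mol.

For the 74 pairs counted in this class, which 69 reactions make up, a gap moves by 0.5 kcal/mol in the median where a barrier moves by 1.8 kcal/mol (sizes alone), and by 1.5 kcal/mol or less in eight pairs of ten; where the gap is called in the gas phase, in 59 pairs, the order holds in the conductor-like model of acetonitrile in 53, turns in 2 and is too close to call in 4; this pair is among those counted.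

If a further pair of this class is in question, the gap in the conductor-like model of acetonitrile is usually found within 1.5 kcal/mol of the gap in the gas phase; a single barrier is another matter: its median move, 1.8 kcal/mol, is at least twice the gap's, 0.5 kcal/mol; none of these numbers says how accurate the continuum model is.

This pair's own move of the gap, 0.1 kcal/mol, lies within the 1.5 kcal/mol that covers eight cases of ten; and the order stands: the lower barrier is the formyl member's in the gas phase and in the conductor-like model of acetonitrile.

How often such an estimate holds was counted on some computed cases of the class; for further cases it may hold less often.

Oxidised sulfur needs a larger basis than def2-SVP. Outside that comparison, on the same geometries, the more reliable ωB97M-V/def2-TZVP gives gas-phase barriers of 22.2 kcal/mol for the formyl member and 36.6 kcal/mol for the 2-methoxyphenyl member.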